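The forecaster thought first of a four-membered ring. The reactant is `CNC(=O)CCN`, with its reacting atoms labelled in `NCC[C:6](=O)[NH:8][CH3:7]`. The drawn structures say what has to happen. C7-H7 breaks, C6-H7 forms, and N8-C6 breaks. The products are `NCC[CH:6]=O` and `[CH2:7]=[NH:8]`. The reacting atoms C6, N8, C7 and H7 make up that ring of four.

What did the forecaster make of this? The forecaster reasoned that the amide bond carries double-bond character from the nitrogen lone pair, and it reasoned that breaking this bond should cost more than breaking a plain single bond to nitrogen. The forecaster argued that a hydrogen handed over inside so small a ring could not have its two partial bonds collinear, so the transfer should be poorly stabilised. The forecaster judged the aminoethyl chain to be a spectator. The forecaster concluded that the barrier should be high. The forecaster held that the step turns a stabilised amide into two less stabilised fragments, and it expected a late transition state for that reason. The amide bond was expected to be considerably stretched there. The new bond to hydrogen was expected to stand only somewhat beyond its final length.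

What has to be known first? The geometry of the ring at the saddle point. The calculation gives C6-H7 at 1.32 Å and C7-H7 at 1.48 Å and N8-C6 at 1.86 Å at the transition state. On the two bonds to the hydrogen, C7-H7 at the transition state, 1.48 Å, is longer than C6-H7, 1.32 Å.

Lengths alone do not say how much bonding is left, and a second quantity is needed. For what comes next, by bond order is meant the Wiberg bond order in the IAO basis, by charge the IAO charge, at B3LYP-D3(BJ)/def2-SVP on the data set's geometries. The calculation gives a C6-H7 bond order of 0.49 at the transition state, and an N8-C6 bond order of 0.49. For the two breaking bonds, the bond order of N8-C6 at the transition state, 0.49, is larger than that of C7-H7, 0.34. The bond that is drawn double in the imine shows a C7-N8 bond order of 1.27 at the transition state. How much of its change has each bond made? On the two bonds to hydrogen: C6-H7 has made 54% of its change in bond order, and C7-H7 has made 64% of its change in bond order. On the amide bond: N8-C6 has made 60% of its change in bond order. As a mean, on average the three forming and breaking bonds stand at 59% of their change in bond order. The calculation also gives a synchronicity of 0.96 at the transition state.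

Where does the charge sit in the ring? The calculation puts -0.52 e on N8 at the transition state and 0.35 e on C6. The hydrogen itself carries 0.07 e on H7.

Now the energies, and with them the question of what they stand on. Here energies are given in electronic energy at B3LYP-D3/TZVP in the gas phase, unless something else is named, and a barrier is counted from the reactant as the data set optimised it on its own. The energies are the RGD1 data set's own, at B3LYP-D3/TZVP; the set assigned the saddle point to this reaction with a trained classifier and reports no path followed from it at a DFT level; bond orders and charges are ours, at B3LYP-D3(BJ)/def2-SVP on the data set's geometries. How high is the saddle point? The calculation gives a barrier of 92.8 kcal/mol in electronic energy at B3LYP-D3/TZVP in the gas phase (above the reactant as the data set optimised it on its own). What does the step cost between its two sides? The calculation gives a reaction energy of 43.1 kcal/mol in electronic energy at B3LYP-D3/TZVP in the gas phase (between the molecules of the two sides, each as the data set optimised it on its own). And the way back? For the back reaction the calculation gives a reverse barrier of 49.6 kcal/mol in electronic energy at B3LYP-D3/TZVP in the gas phase (above the separate products, each as the data set optimised it on its own).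

The guesses can now be taken one by one. On the new bond to hydrogen: the blind forecast of 1.40 Å for C6-H7 at the transition state came out 0.08 Å too long, which counts as a hit. On the amide bond: the forecast of 1.95 Å for N8-C6 came out 0.09 Å too long, which counts as a hit. On the place of the saddle point between the two sides: the blind forecast that the transition state would be late does not hold: the saddle point is central. On the height: the blind forecast of 80.0 kcal/mol for the barrier in electronic energy at B3LYP-D3/TZVP in the gas phase (above the reactant as the data set optimised it on its own) came out 12.8 kcal/mol too low.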